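The step as drawn: `N#C[C:9]1=[CH:7]CC[CH:2]=[CH:8]1.C=C[CH:4]=[O:1]>>C=C[C@@H:4]1[C@@H:2]2CC[C@@H:7]([C:9](C#N)=[CH:8]2)[O:1]1`. The step drawn here, read from left to right, is a hetero-Diels-Alder reaction of a diene with a heterodienophile.

Two bonds have to be made, C2-C4 and C7-O1, and four bonds already present change order. C2-C8 drops to a single bond. C9-C7 drops to a single bond. C4-O1 drops to a single bond. C8-C9 rises to a double bond.

The diene, `N#C[C:9]1=[CH:7]CC[CH:2]=[CH:8]1`, is a six-membered carbon ring. Its two double bonds, C9-C7 and C2-C8, are joined through the single bond C8-C9, and two methylene groups link C7 to C2 around the far side of the ring. C7 and C2 are the ends of the diene, and each carries one hydrogen. C8 and C9 are its inner carbons: C8 carries one hydrogen, and C9 carries the cyano group.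

The heterodienophile, `C=C[CH:4]=[O:1]`, is acrolein. Its reacting double bond is the aldehyde group, C4-O1. C4 carries one hydrogen and a vinyl group, and O1 carries nothing further. The carbon-carbon double bond of the vinyl group stays as drawn on both sides of the reaction.

The product, `C=C[C@H:4]1[O:1][C@H:7]2CC[C@@H:2]1[CH:8]=[C:9]2C#N`, is a bridged bicycle: C2 and C7 are now joined by three bridges of two atoms each. One is the new bridge of C4 and O1, one is C8 and C9 with their double bond, and one is the two methylene groups. C4 now bears O1, C2, the vinyl group and one hydrogen. O1 is an ether oxygen between C4 and C7. The cyano group remains on C9.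

Barriers from the separated molecules, in electronic energy, in the gas phase, on geometries optimised at B3LYP-D3(BJ)/def2-SVP. This step's numbers are for its exo transition state. The barrier of this step: 20.0 kcal/mol at B3LYP-D3(BJ)/def2-SVP; 24.0 kcal/mol at B3LYP-D3(BJ)/def2-TZVP; the move, +4.0 kcal/mol. Of its class 638 steps are computed alike: for them that move has a median of +3.9 kcal/mol, and eight of ten lie between +3.0 kcal/mol and +4.9 kcal/mol: this step lies inside that span. Add the class's median to a barrier at B3LYP-D3(BJ)/def2-SVP: in eight of ten or more of these steps the sum lay within 1.0 kcal/mol of the barrier at B3LYP-D3(BJ)/def2-TZVP; on a next step of the class allow for as much. Tried on this step: 23.9 kcal/mol expected, 24.0 kcal/mol found at B3LYP-D3(BJ)/def2-TZVP: off by 0.1 kcal/mol, inside the allowance.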